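`C[N-:8][N+:4]#[C:5]c1cc(F)cc(F)c1.C[N:9]=[CH2:1]`

The bonds to be made are C5-N9 and N8-C1, in the reaction `C[N-:8][N+:4]#[C:5]c1cc(F)cc(F)c1.C[N:9]=[CH2:1]>>C[N:8]1[N:4]=[C:5](c2cc(F)cc(F)c2)[N:9](C)[CH2:1]1`. C5-N4, drawn triple, drops to a double bond, and N9-C1 drops to a single bond. N8-N4 is drawn single on both sides, and only a number can say what becomes of it on the way. The step drawn here, read from left to right, is a 1,3-dipolar cycloaddition of a nitrile imine to an imine. Partner A is `C[N-:8][N+:4]#[C:5]c1cc(F)cc(F)c1`, which bears N4, C5 and N8, and partner B is `[CH2:1]=[N:9]C`, which bears C1 and N9. C5 carries a phenyl ring with two fluorines, N8 and N9 each carry a methyl group, and C1 is a methylene end. The two new bonds close a five-membered ring in the product.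

The drawing leaves the path open. Do the two new bonds arrive in one event, or does an intermediate stand between them? The path runs in two stages through a single transition state, with no minimum between them. Which bond moves first? Along the path C5-N9 changes before N8-C1.

How long are the new bonds at the saddle point? The optimised structure has C5-N9 at 2.15 Å and N8-C1 at 2.55 Å at the transition state. The ring at the other end of the path has C5-N9 measuring 1.41 Å at the product end of the path and N8-C1 measuring 1.46 Å. How far has each bond come? By bond order is meant the Wiberg bond order in the IAO basis, by charge the IAO charge, at B3LYP-D3(BJ)/def2-SVP. In these terms, C5-N9 stands at 23% of its change in bond order at the transition state, and N8-C1 stands at 14% of its change in bond order. And the bonds already present in the partners? The saddle point shows a bond order of 2.00 for C5-N4, a bond order of 1.80 for N9-C1 and a bond order of 1.45 for N8-N4. Where between reactant and product does this structure lie? The saddle point is early.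

Which partner gives electrons? Partner B has given up 0.05 e of charge at the transition state, and partner A has taken up 0.05 e of charge at the transition state.

Energies come next, and their terms need stating: what follows is free energy (low modes after Grimme, 1 M) at ωB97M-V/def2-TZVP on geometries from B3LYP-D3(BJ)/def2-SVP in the gas phase, with each barrier counted from the complex of the two partners, wherever nothing else is named. What does it cost to bend each partner into shape? The electronic distortion energy of partner B at B3LYP-D3(BJ)/def2-SVP in the gas phase, 1.0 kcal/mol, is smaller than that of partner A, 10.5 kcal/mol. Against that cost stands an electronic interaction energy of -14.1 kcal/mol between the two distorted partners at the transition state at B3LYP-D3(BJ)/def2-SVP in the gas phase.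

How high is the step? The calculation gives a 9.8 kcal/mol barrier at ωB97M-V/def2-TZVP//B3LYP-D3(BJ)/def2-SVP in the gas phase, in free energy (low modes after Grimme, 1 M), above the complex of the two partners. And where does it end? The path closes with a -54.3 kcal/mol reaction energy at ωB97M-V/def2-TZVP//B3LYP-D3(BJ)/def2-SVP in the gas phase, in free energy (low modes after Grimme, 1 M), between the minima at the two ends of the path.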